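Which bonds have to be made and broken in `CC[C:6]1=[CH:5][CH2:2][N:3]=[N:1][C@@H:4]1C>>CC/[C:6]([CH:5]=[CH2:2])=[CH:4]\C.[N:3]#[N:1]`? As drawn, from left to right, this step is a retro-Diels-Alder loss of dinitrogen from a 3,6-dihydropyridazine to a diene. Two bonds break, C2-N3 and C4-N1, and you will find both in the six-membered ring of the reactant. What is made? No two atoms that stand apart in the reactant end up joined. The change falls on bonds that are there from the start: C2-C5 rises to a double bond, C6-C4 rises to a double bond, C5-C6 drops to a single bond, and N1-N3 rises to a triple bond. What sits at the reacting atoms? C2 is a methylene carbon and C5 bears one hydrogen. C6 bears the ethyl group, while C4, the stereocentre of the reactant, bears the methyl group and one hydrogen. Every barrier is taken from the reactant at its lowest located minimum; the geometries are those optimised in the gas phase, and a solvent model enters by single-point energies on them; the level is B3LYP-D3(BJ)/def2-SVP throughout, and the kind of energy is electronic. From the gas phase to a conductor-like polarizable continuum model of acetonitrile this step's barrier goes from 9.4 kcal/mol to 11.4 kcal/mol; that makes a shift of +2.0 kcal/mol. Taking the 345 counted steps of the class together, the median shift of the barrier is +1.9 kcal/mol; eight of ten lie between +0.8 kcal/mol and +2.3 kcal/mol; this step, itself counted, lies within that span. As for a further step of this class, the estimate of the barrier in the conductor-like model of acetonitrile is the value in the gas phase plus 1.9 kcal/mol, the margin being 1.1 kcal/mol (so far does the span reach from its median); that margin is on the change of medium alone; more than half of the median shift is margin here (1.1 kcal/mol of 1.9 kcal/mol): the direction carries to a further step, the size much less so. Taking this step as the case, 9.4 kcal/mol plus 1.9 kcal/mol is 11.3 kcal/mol; the barrier computed in the conductor-like model of acetonitrile is 11.4 kcal/mol, a distance of 0.1 kcal/mol, inside the margin; had nothing been added, 2.0 kcal/mol would lie between the two.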